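Here is today's step, with its reacting atoms labelled: `C[S:5][O:7][C@@H:3](C)[C:6]#[C:2]C#N>>C[S@:5](=[O:7])[C:2](C#N)=[C:6]=[CH:3]C`. The forecaster reasoned at first sight that the new sulfur-oxygen double bond would be the engine of the whole event, and it expected the product to lie well below the reactant.

As drawn, from left to right, this step is a [2,3]-sigmatropic rearrangement of a propargylic sulfenate to an allenyl sulfoxide.

Read the left side with me. What is joined to what? Trace the chain from S5 through O7 and C3 to C6, then across the triple bond to C2. That makes five atoms in a row. S5 carries a methyl group, C3 carries a methyl group and a hydrogen, and C2 carries the cyano group. A stereocentre is drawn at C3.

Now read the right side. C2-S5 forms and C3-O7 breaks. O7-S5 rises to a double bond, C6-C3 rises to a double bond, and C2-C6 drops to a double bond. The cyano group and both methyl groups stay on the atoms that carried them, and a stereocentre is now drawn at S5. Keep your pencil on those atoms.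

What would you say from this alone? The forecaster argued that a product so far down should place the transition state before the midpoint of the path. The forecaster pictured an early transition state. It expected the carbon-oxygen bond at C3 to be stretched but still clearly present. It expected the new carbon-sulfur bond at C2 to be long and only partly made.

And how high should the barrier be? The forecaster mistakenly reasoned that the cyano group should make C2 receptive to the incoming sulfur lone pair, though that group makes the far alkyne carbon, C6, the electrophilic one. The methyl group on C3 should ease the partial positive character as the carbon-oxygen bond loosens. The cyclic array of electrons should help as well. The forecaster concluded that these effects and the strong new sulfur-oxygen bond should keep the barrier quite modest.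

Now take the calculation, energies first. What follows is electronic energy at ωB97M-V/def2-TZVP on geometries from B3LYP-D3(BJ)/def2-SVP in the gas phase, with each barrier counted from the reactant at its lowest located minimum, wherever nothing else is named. The step as a whole carries a -2.3 kcal/mol reaction energy at ωB97M-V/def2-TZVP//B3LYP-D3(BJ)/def2-SVP in the gas phase, in electronic energy, between the reactant and the product, each at its lowest located minimum. At this level the product lies less far below the reactant than the forecaster expected.

And the climb to the saddle point? The calculation gives a 20.9 kcal/mol barrier at ωB97M-V/def2-TZVP//B3LYP-D3(BJ)/def2-SVP in the gas phase, in electronic energy, above the reactant at its lowest located minimum. The blind forecast of 16.0 kcal/mol for the barrier in electronic energy above the reactant at its lowest located minimum at ωB97M-V/def2-TZVP//B3LYP-D3(BJ)/def2-SVP in the gas phase was 4.9 kcal/mol too low.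

Next comes the geometry, and you can begin with the bond that breaks. The carbon-oxygen bond starts from C3-O7 at 1.43 Å at the reactant end of the path and stands at C3-O7 at 1.93 Å at the transition state. The forecast of 1.90 Å for C3-O7 was 0.03 Å too short, which counts as a hit.

Take the new carbon-sulfur bond in the same way. The path closes on C2-S5 at 1.89 Å at the product end of the path, and the optimised saddle point has C2-S5 at 2.37 Å at the transition state. The forecast of 2.40 Å for C2-S5 was 0.03 Å too long, which counts as a hit.

One note for your notebook: charges are IAO charges and bond orders are Wiberg bond orders in the IAO basis, at B3LYP-D3(BJ)/def2-SVP.

What do the bond orders say at the saddle point? The bonds that form and break show C2-S5 with a bond order of 0.34 at the transition state and C3-O7 with a bond order of 0.43. Alongside them stand C6-C3 with a bond order of 1.39, O7-S5 with a bond order of 1.15 and C2-C6 with a bond order of 2.22.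

Where does charge sit on the sulfur-oxygen pair? The path opens with 0.33 e on S5 at the reactant end of the path and -0.50 e on O7. The saddle point has 0.70 e on S5 at the transition state and -0.66 e on O7.

How far have the forming and breaking bonds come? C2-S5 has made 46% of its change in bond order, and C3-O7 has made 55% of its change in bond order. On average the two forming and breaking bonds stand at 50% of their change in bond order, and the calculation reports a synchronicity of 0.91 at the transition state. The path runs in one stage.

And the look of the transition state? The blind forecast that the transition state would be early does not hold: this is a central transition state.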